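`C[N:1]=[O:6].C[NH:4][NH:3][CH3:9]`

Let us draw the ring on the board. Six atoms carry the whole event: N1, O6, H4, N4, C9 and N3. N1 and O6 come from the nitroso compound `C[N:1]=[O:6]`, where they share a double bond. The other four belong to the hydrazine `C[NH:4][NH:3][CH3:9]`: N4 holds H4, N4 is bonded to N3, and N3 holds the methyl carbon C9. The product we are heading for is `C[N:1]([OH:6])[NH:3][N:4](C)[CH3:9]`.

We read the changes off the drawings. N1-N3 forms, and that joins the two molecules. O6-H4 forms while N4-H4 breaks, so the hydrogen crosses from nitrogen to oxygen. C9-N4 forms while C9-N3 breaks, so the methyl group shifts from one hydrazine nitrogen to its neighbour. N1-O6 drops to a single bond. In the product N4 carries two methyl groups, N3 keeps its own hydrogen, and N1 carries the hydroxyl group.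

That leaves us with questions. Do the hydrogen transfer, the nitrogen-nitrogen bond and the methyl shift all happen in one go, or one after the other? Where on the path does the transition state sit? And how high is the climb?

Two conventions go in the corner of the board. For the bonds, bond orders are Wiberg bond orders in the IAO basis. For the energies, what follows is electronic energy at B3LYP-D3(BJ)/def2-SVP in the gas phase wherever nothing else is named, with each barrier counted from the complex of the two partners.

Now we walk the path from the reactant end. We look at how the two molecules stand against each other, and in particular at the distance between N1 and N3, the distance from H4 to O6, and the methyl carbon on N3: 1% into the stretch of the path in which the bonds change, the electronic energy at B3LYP-D3(BJ)/def2-SVP in the gas phase stands at 3.6 kcal/mol above the complex of the two partners; C9-N4 is 2.35 Å long (bond order 0.01), N1-N3 is 2.21 Å long (0.21), O6-H4 is 1.73 Å long (0.09), C9-N3 is 1.44 Å long (1.01), N4-H4 is 1.04 Å long (0.82).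

From here we keep an eye on two groups of bonds. One group is the hydrogen with its two partners and the junction N1-N3. The other is C9 between its two nitrogens. For the hydrogen, N4-H4 is half changed at 44% of the stretch of the path in which the bonds change, and for the methyl carbon, C9-N3 is half changed at 75% of that stretch. As for the sequence, along the path C9-N3 lags behind N4-H4, and along the path C9-N4 lags behind N1-N3.

Where is the top of the path? In the calculation the transition state lies at 75% of the stretch of the path in which the bonds change. What we want to see there is where C9 stands between N3 and N4, and what is left of the bond from N4 to H4: 75% into the stretch of the path in which the bonds change, the electronic energy at B3LYP-D3(BJ)/def2-SVP in the gas phase stands at 82.0 kcal/mol above the complex of the two partners; C9-N4 is 1.96 Å long (bond order 0.41), N1-N3 is 1.50 Å long (0.88), O6-H4 is 1.01 Å long (0.72), C9-N3 is 1.82 Å long (0.50), N4-H4 is 1.74 Å long (0.15).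

One question remains, the height of the climb. The path itself shows a barrier in electronic energy above the complex of the two partners at B3LYP-D3(BJ)/def2-SVP in the gas phase that comes to 82.0 kcal/mol. On the same geometries, the second calculation yields a barrier in electronic energy above the complex of the two partners at ωB97M-V/def2-TZVP//B3LYP-D3(BJ)/def2-SVP in the gas phase that comes to 81.0 kcal/mol.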